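A: Here is the molecule: `[CH2:7]1[C@H:3]([CH3:8])[CH2:1][CH2:2][C@H:5]([O:4]C[C@@H]2N(C(=O)C)CCC[C@@H]2NS(=O)(C)=O)[CH2:6]1`. Start at the acetyl group, whose carbonyl carbon sits on the piperidine nitrogen.

B: Walking round the piperidine from that nitrogen, I pass a run of methylene groups and reach a ring carbon that carries a methanesulfonamide through its nitrogen.

A: The next ring carbon is bonded to the piperidine nitrogen as well. It carries a methylene arm, and that arm ends in O4.

B: O4 is an ether oxygen, and its other bond goes to C5 of a cyclohexane ring.

A: That ring is the moving part, C5-C2-C1-C3-C7-C6. C3 sits across the ring from C5 and carries the methyl group C8.

B: Each of C2, C1, C7 and C6 is a plain methylene.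

A: No bond forms or breaks: this is a cyclohexane ring leaving its chair.

B: The piperidine with its acetyl and sulfonamide groups hangs on this ring through O4 at C5.

A: Behind both geometries and energies stands OrbMol v2, which is a neural network potential.

B: The drawing leaves some questions open. Which way do O4 and C8 point in the starting chair?

A: In the chair, O4 on C5 is equatorial and C8 on C3 is axial. The path starts from this chair, which need not be the lower one.

B: What shape does the ring take at the end of the step?

A: The two minima are a chair and a twist-boat.

B: And how deep is the puckering at each of the three points?

A: The ring's puckering amplitude is 0.57 Å in the chair, 0.59 Å in the transition structure and 0.78 Å in the twist-boat.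

B: What does the passage cost?

A: Barriers start from the starting minimum, as gas-phase electronic energy, save where noted.

B: The ring crosses a saddle point 10.4 kcal/mol above the start in electronic energy, and the same crossing takes a barrier of 10.8 kcal/mol in free energy at 298 K, Grimme's treatment of low modes.

A: The barrier belongs to a single starting conformer.

B: Where does the step finish?

A: Counted from the start, the final form is 3.2 kcal/mol higher in electronic energy. In free energy at 298 K the end lies at 3.8 kcal/mol against the start.

B: From its final form, the ring faces a barrier of 7.2 kcal/mol in electronic energy for the way back.

A: The potential imitates ωB97M-V/def2-TZVPD.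

B: All these energies belong to the path from this chair to this twist-boat.

A: The opposite chair lies beyond this step and was not calculated.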